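`O=[C:3]1[CH2:1][C@H:7](c2c(F)c(F)c(F)c(F)c2F)[O:8]1>>O=[C:3]=[O:8].Fc1c(F)c(F)c([CH:7]=[CH2:1])c(F)c1F`

`O=[C:3]1[CH2:1][C@H:7](c2ccc(Br)cc2)[O:8]1>>O=[C:3]=[O:8].Brc1ccc([CH:7]=[CH2:1])cc1`

The two reactions shown share their class: either one, taken from left to right as drawn, is a loss of carbon dioxide from a beta-lactone ([2+2] cycloreversion to an alkene).

The two structures differ at one place, the group on C7: pentafluorophenyl in the pentafluorophenyl member, 4-bromophenyl in the 4-bromophenyl member. On the left-hand side of each reaction stands one molecule, a beta-lactone with a four-membered ring. The ring atoms are C3, C1, C7 and O8; C3 also carries a doubly bonded oxygen atom, and C7 carries a hydrogen atom and the phenyl group with its halogen atoms. On the right-hand side stand two molecules: carbon dioxide, made up of C3, O8 and that doubly bonded oxygen atom, and an alkene that holds C7 and C1. Two ring bonds are gone: C1-C3 breaks and C7-O8 breaks. The two remaining ring bonds are the ones the right-hand side has in a new form: C1-C7 rises to a double bond, and O8-C3 rises to a double bond. The changed group is bonded directly to C7 on both sides, a ring atom on the left and an alkene carbon on the right, and so stands on an atom whose bonds change. Its halogen atoms stand further off. In the pentafluorophenyl member a fluorine atom occupies each of the five free positions of the phenyl ring; in the 4-bromophenyl member a bromine atom occupies the position para to the bond to C7.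

Reaction energies are ranked with their signs, the more negative being the lower, and not ranked at 1.0 kcal/mol or less apart; one definition serves both members: right-hand side less left-hand side, taken between the separate, relaxed molecules of the two sides; in the solvent model no structure is relaxed again: reactants and products stand as optimised in the gas phase; neither the kind of energy nor the level changes: each number is an electronic reaction energy at B3LYP-D3(BJ)/def2-SVP. For the reaction energy in the gas phase the calculation returns -13.0 kcal/mol for the pentafluorophenyl member and -11.7 kcal/mol for the 4-bromophenyl member, so that the pentafluorophenyl member lies 1.3 kcal/mol lower. The pentafluorophenyl member's reaction energy in a conductor-like polarizable continuum model of acetonitrile amounts to -9.5 kcal/mol, the 4-bromophenyl member's to -8.9 kcal/mol, 0.6 kcal/mol from each other: no lower member is named. Run the 4-bromophenyl member's reaction forwards and the pentafluorophenyl member's backwards, on paper: the energy of that exchange is the 4-bromophenyl member's reaction energy less the pentafluorophenyl member's. As the medium changes, the pentafluorophenyl member's reaction energy shifts by +3.5 kcal/mol, the 4-bromophenyl member's by +2.8 kcal/mol; the difference between the two changes by 0.7 kcal/mol, from +1.3 kcal/mol to +0.6 kcal/mol. From 106 reactions of this class 196 pairs were formed and counted: the median shift of a reaction energy is 2.7 kcal/mol in size, the median change of a difference 0.6 kcal/mol; eight in ten differences change by 1.0 kcal/mol or less; for the 140 pairs that can be ranked in the gas phase, the ranking in the conductor-like model of acetonitrile is the same in 120, reversed in none and too close to call in 20; that count includes this pair. For a pair of the class that was not counted, the difference in the conductor-like model of acetonitrile can be put equal to the one in the gas phase, a rule that is off by 1.0 kcal/mol or less eight times out of ten; of the 140 ranked pairs the ranking survives in 120; for a single reaction energy the median shift is 2.7 kcal/mol, two times the difference's 0.6 kcal/mol or more; whether the continuum model is right in itself, these counts do not say. In this pair the difference changes by 0.7 kcal/mol, within the rule's 1.0 kcal/mol; the pentafluorophenyl member lies lower in the gas phase, while in the conductor-like model of acetonitrile no lower member can be named.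

How often such an estimate holds was counted on some computed cases of the class; for further cases it may hold less often.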